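At the reactant end of the path stands a single molecule, `CC(=O)OCCN`, written with labels on the reacting atoms as `C[C:1](=O)[O:8][CH2:3]CN`. It is an ester. The carbonyl carbon C1 carries a methyl group and is joined through the oxygen O8 to the methylene carbon C3. C3 in turn bears the hydrogen H3 and a further methylene group that ends in the amino group. The products are two aldehydes, `NC[CH:3]=[O:8]` and `C[CH:1]=O`. Reading one side against the other gives the list of changes. The ester linkage C1-O8 breaks. The bond C3-H3 breaks. A new bond C1-H3 forms, which places the hydrogen on the former ester carbon. The bond C3-O8, single in the ester, rises to a double bond in the amino aldehyde. The four atoms C1, O8, C3 and H3 are all that take part, and at the transition state the reacting atoms form a ring of four atoms.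

The drawn structures leave several matters open. How high is the barrier for a hydrogen shift across such a ring? Where on the path does the transition state lie? Which of the changing bonds has come further there? These questions are taken up below as far as the calculation settles them, and the discussion is confined to that.

Two conventions are needed. For the energies, barriers are counted from the minimum at the reactant end of the path; unless something else is named they are given in electronic energy, in the gas phase, at B3LYP-D3(BJ)/def2-SVP. For the bonds, by bond order is meant the Wiberg bond order in the IAO basis.

The path is now followed from the ester toward the two aldehydes. On the way up, the things to look at are the length of the ester linkage, the distance between H3 and the carbonyl carbon, and the bond that still holds H3 on the methylene carbon. In the computed path, at 27% of the stretch of the path in which the bonds change the electronic energy at B3LYP-D3(BJ)/def2-SVP in the gas phase is 43.1 kcal/mol above the minimum at the reactant end of the path, with C1-H3 at 1.89 Å (bond order 0.04), C3-H3 at 1.12 Å (0.87), C1-O8 at 1.65 Å (0.73).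

The next thing to look at is the top of the profile. Regarding its location, the transition state lies at 60% of the stretch of the path in which the bonds change. By a second criterion, judged by how far the bond changes have come, the transition state is central. Its height comes out as a 75.1 kcal/mol barrier in electronic energy above the minimum at the reactant end of the path at B3LYP-D3(BJ)/def2-SVP in the gas phase. A single-point refinement on the same geometry yields a 77.1 kcal/mol barrier in electronic energy above the minimum at the reactant end of the path at ωB97M-V/def2-TZVP//B3LYP-D3(BJ)/def2-SVP in the gas phase.

Do the bonds at C1 change to an equal extent at this point? On the two bonds that meet at the carbonyl carbon, the calculation finds that C1-O8 is further along than C1-H3 at the transition state. As to the overall form of the profile, the path has a single stage.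

What remains is the product side, where the question is how the hydrogen and the two fragments stand once the exchange is almost over. The same three distances are worth reading again, now with attention to the separation between C1 and O8 and to the new bond at H3. Near the end of the stretch, at 98% of the stretch of the path in which the bonds change the electronic energy at B3LYP-D3(BJ)/def2-SVP in the gas phase is 49.7 kcal/mol above the minimum at the reactant end of the path, with C1-H3 at 1.12 Å (bond order 0.85), C3-H3 at 1.99 Å (0.03), C1-O8 at 2.22 Å (0.07).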